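`Fc1cccc([C:5]#[N+:4][O-:7])c1.FC(F)(F)[C:3]#[CH:1]>>Fc1cccc(-[c:5]2[n:4][o:7][cH:1][c:3]2C(F)(F)F)c1`

`Fc1cccc([C:5]#[N+:4][O-:7])c1.CO[C:3]#[CH:1]>>CO[c:3]1[c:5](-c2cccc(F)c2)[n:4][o:7][cH:1]1`

Taken from left to right as drawn, each of the two reactions is a 1,3-dipolar cycloaddition of a nitrile oxide to an alkyne.

Both reactions start from the same molecule, the nitrile oxide `Fc1cccc([C:5]#[N+:4][O-:7])c1`, with its fluorophenyl ring on C5 and the chain C5, N4, O7 running out from it. The partner changes. In the trifluoromethyl member it is the alkyne `FC(F)(F)[C:3]#[CH:1]`, and in the methoxy member it is the alkyne `CO[C:3]#[CH:1]`. Each partner has a C1 carrying a hydrogen, triple-bonded to C3.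

Each right-hand side holds a single molecule: `Fc1cccc(-[c:5]2[n:4][o:7][cH:1][c:3]2C(F)(F)F)c1` for the trifluoromethyl member and `CO[c:3]1[c:5](-c2cccc(F)c2)[n:4][o:7][cH:1]1` for the methoxy member. The new part of that molecule is a five-membered ring of three carbons, one nitrogen and one oxygen. Two bonds form, and they are the same two in both reactions: C5-C3 forms, and O7-C1 forms. No atom leaves, and no pair of bonded atoms comes apart. C3-C1 and C5-N4, drawn triple on the left-hand side, stand as ring bonds on the right-hand side. The formal charges on N4 and O7 are gone.

The one group that changes is the one on C3: the trifluoromethyl group, joined through its carbon, or the methoxy group, joined through its oxygen. On the left-hand side it sits directly on C3, one end of the triple bond. On the right-hand side it sits on that same atom, which now belongs to the new bond C5-C3 and stands next to C1, the carbon of the new bond O7-C1.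

Two reaction energies within 1.0 kcal/mol of each other are too close to call; otherwise the more negative one is named as the lower; at neither level is a structure relaxed again: reactants and products stand as optimised at B3LYP-D3(BJ)/def2-SVP; the four reaction energies are electronic energies, computed for the gas phase; both reaction energies are defined alike: the difference between the separate, relaxed molecules of the two sides, with the left-hand side subtracted.

The trifluoromethyl member has a reaction energy of -84.2 kcal/mol at M06-2X/def2-TZVP, the methoxy member one of -82.8 kcal/mol; the difference comes to 1.4 kcal/mol, and the lower value belongs to the trifluoromethyl member.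

The reaction energies at ωB97M-V/def2-TZVP are -88.8 kcal/mol (the trifluoromethyl member) and -87.9 kcal/mol (the methoxy member); neither is named as the lower, since 0.9 kcal/mol is too close to call.

Subtracting the trifluoromethyl member's reaction energy from the methoxy member's gives the energy of a formal exchange: the methoxy member's reaction forwards, the trifluoromethyl member's backwards.

As the level changes, the trifluoromethyl member's reaction energy shifts by -4.6 kcal/mol, the methoxy member's by -5.1 kcal/mol; that takes the difference from +1.4 kcal/mol to +0.9 kcal/mol: a change of 0.5 kcal/mol.

In this class, where 245 pairs of 172 reactions are counted, the median sizes are 4.9 kcal/mol for the shift of a reaction energy and 0.2 kcal/mol for the change of a difference; in eight pairs out of ten the change stays at 0.6 kcal/mol or less; ranking is possible at M06-2X/def2-TZVP for 154 pairs: at ωB97M-V/def2-TZVP the ranking comes out the same in 141, opposite in none, too close to call in 13; this pair was itself counted for the class.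

If a further pair from the class is to be judged, take the difference at ωB97M-V/def2-TZVP to be its value at M06-2X/def2-TZVP: within 0.6 kcal/mol of that value eight times out of ten; the ranking is kept in 141 of 154 ranked pairs; one reaction energy alone shifts by 4.9 kcal/mol in the median, at least double the 0.2 kcal/mol of a difference; agreement between the two settings is counted; the accuracy of either level is a separate matter.

For this pair the rule is off by 0.5 kcal/mol, a miss within the 0.6 kcal/mol that covers eight pairs in ten; at M06-2X/def2-TZVP the lower reaction energy belongs to the trifluoromethyl member; at ωB97M-V/def2-TZVP the call is too close.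

How often such an estimate holds was counted on some computed cases of the class; for further cases it may hold less often.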